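A: Start with the bonds to be made and broken in `O=[C:6]([N:4]=[N+:8]=[N-:9])[c:3]1cc(F)cc(F)c1>>[N:9]#[N:8].O=[C:6]=[N:4][c:3]1cc(F)cc(F)c1`: C3-N4 forms, while C3-C6 and N4-N8 break.

B: Where do those atoms stand in the reactant?

A: C3 is the ring carbon that carries the carbonyl carbon C6, and the two fluorines stand meta to C3. C6 holds the oxygen and N4. N4 opens the azide chain N4, N8, N9, with the formal plus charge on N8 and the formal minus charge on N9.

B: So the ring carbon changes its partner. Where does C3 end up?

A: On N4. As drawn, C3 is bonded to C6 on the left of the arrow and to N4 on the right of it.

B: Does N4 keep C6?

A: It does. C6-N4 rises to a double bond and C6 keeps its oxygen, so the organic product is the aryl isocyanate `O=[C:6]=[N:4][c:3]1cc(F)cc(F)c1`, with N4 between C3 and C6.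

B: What remains of the azide chain?

A: N8 and N9 leave as `[N:9]#[N:8]`, and N8-N9 rises to a triple bond.

B: Does anything else change in the drawn structures?

A: Nothing else does. The carbon-oxygen double bond stays double as drawn, and both fluorines stay on the ring.

B: Is there an intermediate between the two sides?

A: Here it is a single step: C3 changes partner from C6 to N4, and N8 parts from N4 in the same step.

B: Then one saddle point carries all five bond changes. What does it cost to reach it?

A: No structure was relaxed in a solvent: each number there rests on single points at the gas-phase geometries and is set against the gas phase; energies are electronic, at B3LYP-D3(BJ)/def2-SVP, the barrier counted from the minimum at the reactant end of the path; 0.5 kcal/mol or less counts as about the same. The calculation finds a barrier of 41.3 kcal/mol in the gas phase.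

B: That is the one saddle point linking `[N-]=[N+]=NC(=O)c1cc(F)cc(F)c1` to the two products.

A: In the conductor-like model acetonitrile lowers the barrier by 2.2 kcal/mol and toluene lowers it by 1.2 kcal/mol.

B: In SMD acetonitrile lowers the barrier by 1.7 kcal/mol and toluene lowers it by 0.7 kcal/mol.

A: Which of the two continuum models is used, the conductor-like one or SMD, moves the barrier by no more than 0.5 kcal/mol for either solvent.

B: The charges are IAO charges.

A: The labelled atoms are the ring carbon C3, the carbonyl carbon C6 and the azide nitrogens N4, N8 and N9, and at them C3-N4 forms, C3-C6 and N4-N8 break, C6-N4 rises to a double bond and N8-N9 rises to a triple bond.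

B: The labelled atoms bear 0.35 e less charge, whatever its sign, at the transition state than at the reactant end of the path. In every 100 steps computed alike whose labelled atoms bear over 0.10 e less charge, signs aside, at the transition state, acetonitrile in the conductor-like model lowers the barrier in 31, raises it in 33 and leaves it about the same in 36: this step belongs to the 31 with the lower barrier; in SMD acetonitrile lowers this step's barrier. On the same geometries the more reliable ωB97M-V/def2-TZVP gives this step a gas-phase barrier of 32.0 kcal/mol.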